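What does it take to open this ring and lose carbon monoxide, and how high is the barrier for `COC(=O)Oc1ccccc1[C:8]1=[CH:6][C:5](=[O:7])[C:2](=[O:1])[O:9]1>>COC(=O)Oc1ccccc1[C:8]([CH:6]=[C:5]=[O:7])=[O:9].[C-:2]#[O+:1]`?

Two bonds have to break, O9-C2 and C2-C5, and no bond forms between atoms that were unjoined. Both of those bonds end at C2, so C2 leaves with O1 attached, as carbon monoxide. Now look at the reactant. Its five-membered ring runs C8, C6, C5, C2, O9 and back to C8. C6-C8 is the ring's double bond. C5 carries the carbonyl oxygen O7 and C2 carries the carbonyl oxygen O1, so two carbonyl groups stand side by side, joined by C2-C5. C8 carries an aryl ring with a methyl carbonate group on the neighbouring ring carbon. Neither that aryl ring nor the carbonate group changes a bond in this step.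

Now follow the atoms that remain. Cut from C2, O9 keeps its link to C8, and O9-C8 rises to a double bond: this is a ketone at C8. C6-C8 drops to a single bond. Cut from C2, C5 keeps C6 and O7, and C5-C6 rises to a double bond, so the chain C6, C5, O7 is a ketene. C6 keeps its one hydrogen and stands between the ketone and the ketene. At the other end, C2-O1 rises to a triple bond, drawn with a formal negative charge on C2 and a formal positive charge on O1. One closed ring has become two molecules, an open chain and carbon monoxide. What remains of your question is the height of the saddle point between these two ends.

No structure was relaxed in a solvent: each number there rests on single points at the gas-phase geometries and is set against the gas phase; energies are electronic, at B3LYP-D3(BJ)/def2-SVP, the barrier counted from the minimum at the reactant end of the path; 0.5 kcal/mol or less counts as about the same.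

For this ring opening the calculation gives a barrier of 28.4 kcal/mol in the gas phase.

The conductor-like model raises the barrier by 2.4 kcal/mol in acetonitrile and raises it by 1.3 kcal/mol in toluene.

SMD raises the barrier by 3.7 kcal/mol in acetonitrile and raises it by 2.5 kcal/mol in toluene.

Between the conductor-like model and SMD the barrier differs most for acetonitrile: by 1.3 kcal/mol, SMD's being the higher.

Charges are IAO charges.

The labelled atoms are the five ring atoms C8, C6, C5, C2 and O9 with the carbonyl oxygens O1 and O7; at them O9-C2 and C2-C5 break, O9-C8 and C5-C6 rise to double bonds, C2-O1 rises to a triple bond, C6-C8 drops to a single bond, and C5-O7 is drawn double on both sides.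

The labelled atoms bear about as much charge, whatever its sign, at the transition state as at the reactant end of the path.

Take 100 steps computed alike whose labelled atoms bear about as much charge, signs aside, at the transition state: acetonitrile in the conductor-like model lowers the barrier in 46 of them, leaves it about the same in 36 and raises it in 18; this step is among the 18 with the higher barrier; in SMD acetonitrile raises this step's barrier.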